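On seeing the structures, the forecaster thought of a ring closure in which one molecule would supply four carbons and the other two. The reaction as drawn is `F/[CH:7]=[CH:9]/[CH:2]=[CH2:5].COC(=O)[C:4](Cl)=[CH2:3]>>COC(=O)[C@@:4]1(Cl)[CH2:5][CH:2]=[CH:9][C@H:7](F)[CH2:3]1`. Two bonds form, C5-C4 and C7-C3, and the product holds a ring of six carbons. To fix the names, partner A is `[CH2:5]=[CH:2]/[CH:9]=[CH:7]/F`, which bears C2, C5, C7 and C9, and partner B is `[CH2:3]=[C:4](Cl)C(=O)OC`, which bears C3 and C4.

Which of the two new bonds did the forecaster expect to be the shorter at the saddle point? The forecaster reasoned that the ester group and the chlorine on C4 pull electrons and should make C3 the electrophilic end of partner B. It thought that the fluorine on C7 would act as a weak donor through its lone pairs. The forecaster concluded that C7-C3 should develop more. It expected C5-C4 to stay long, since that bond would have to form at a carbon that already bears chlorine and an ester group.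

How high did the forecaster expect the barrier to be? The forecaster judged that this way of joining the two partners would pair their polarities in the less favourable manner. It thought that the halogen on the diene would deactivate it mildly. The barrier was expected to lie somewhat above that of a plain diene with an acrylate.

Where on the path did the forecaster expect the saddle point? The forecaster pictured a ring that would still be open on the C5-C4 side. It guessed a saddle point that would look like the reactants.

Now to the optimised structure. The reacting atoms form a ring of six atoms at the transition state, in the exo arrangement with the diene s-cis, and the vibrational analysis shows a single imaginary frequency of 483i cm-1.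

What is the length of the bond to the substituted carbon C4? The saddle point has C5-C4 at 2.45 Å at the transition state. On this distance, the forecast of 2.48 Å for C5-C4 was 0.03 Å too long, which counts as a hit.

What of the bond between the fluorine-bearing C7 and the methylene carbon C3? The same geometry shows C7-C3 at 2.08 Å. The forecast of 2.14 Å for C7-C3 was 0.06 Å too long, which counts as a hit. In the product both bonds are ordinary single bonds, with C5-C4 at 1.54 Å at the product end of the path and C7-C3 at 1.54 Å.

How high is the climb? A convention comes before the answer: unless something else is named, an energy here is an electronic energy at ωB97M-V/def2-TZVP on geometries from B3LYP-D3(BJ)/def2-SVP in the gas phase, and a barrier is counted from the separated molecules. On the geometry level itself the calculation gives a barrier of 11.2 kcal/mol in electronic energy above the separated molecules at B3LYP-D3(BJ)/def2-SVP in the gas phase. That figure can be taken apart, for the 19.4 kcal/mol of electronic energy to distort partner A, the 10.2 kcal/mol of electronic energy to distort partner B and the electronic interaction energy of -18.4 kcal/mol between them add up to the barrier of 11.2 kcal/mol in electronic energy above the separated molecules at B3LYP-D3(BJ)/def2-SVP in the gas phase. The refined single-point energy yields a barrier of 17.9 kcal/mol in electronic energy above the separated molecules at ωB97M-V/def2-TZVP//B3LYP-D3(BJ)/def2-SVP in the gas phase. As to that height, the blind forecast of 19.0 kcal/mol for the barrier in electronic energy above the separated molecules at ωB97M-V/def2-TZVP//B3LYP-D3(BJ)/def2-SVP in the gas phase was 1.1 kcal/mol too high, which counts as a hit. The ring closure ends with a reaction energy in electronic energy between the separate, relaxed molecules of the two sides at ωB97M-V/def2-TZVP//B3LYP-D3(BJ)/def2-SVP in the gas phase that comes to -49.9 kcal/mol.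

How far have the bonds come at the saddle point? A word on terms: by bond order is meant the Wiberg bond order in the IAO basis, by charge the IAO charge, at B3LYP-D3(BJ)/def2-SVP. For the bond to C4, C5-C4 has made 25% of its change in bond order at the transition state, and for its companion, C7-C3 has made 43% of its change in bond order. Over the pair, the two forming bonds have made 34% of their change in bond order on average. The bonds of the old framework stand at a C5-C2 bond order of 1.56, a C9-C7 bond order of 1.41 and a C4-C3 bond order of 1.44, while the bond between the inner diene carbons shows a C2-C9 bond order of 1.36. Regarding the place of the saddle point on the path, the blind forecast that the transition state would be early holds: the saddle point is early.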